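The forecaster could see the drawn structures and the bonds that change, and it could see no number of the calculation. What exactly was on view? The reaction as drawn is `C1CC1[N+:5](=[CH2:8])[O-:9].C[C:2]#[C:1]c1cc(F)cc(F)c1>>C[C:2]1=[C:1](c2cc(F)cc(F)c2)[O:9][N:5](C2CC2)[CH2:8]1`. The step drawn here, read from left to right, is a 1,3-dipolar cycloaddition of a nitrone to an alkyne. Partner A is `[CH2:8]=[N+:5]([O-:9])C1CC1`, which bears N5, C8 and O9, and partner B is `C[C:2]#[C:1]c1cc(F)cc(F)c1`, which bears C1 and C2.

What can be read off the drawing? On partner A, N5 carries a cyclopropyl group, a double bond to the methylene carbon C8 and a single bond to O9, with a formal plus charge on N5 and a formal minus charge on O9. On partner B, C1 carries the difluorophenyl ring and C2 carries a methyl group, and a triple bond joins the two carbons. Which bonds are new? C8-C2 forms and O9-C1 forms. These two new bonds close a ring of five atoms: C8, C2, C1, O9 and N5. C8-N5 drops to a single bond. C2-C1 is triple on the left and double on the right. The product keeps the cyclopropyl group on N5, the methyl group on C2 and the aryl ring on C1.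

What can be asked of these structures with no energy in hand? Three things: how high the barrier is, how long the two new bonds are at the transition state, and where on the path that state lies.

For the barrier, the forecaster reasoned that the linear triple bond must bend. It expected the two fluorines to lower the alkyne orbitals and help the step. It expected the methyl group to retard the step slightly. The forecaster concluded with one figure for the climb above the complex of the two partners.

The forecaster mistook C8 for the more nucleophilic end of the dipole, which in a nitrone is the oxygen. It reasoned that conjugation with the difluorophenyl ring would make C2 electrophilic. It expected C8-C2 to be further advanced at the transition state and O9-C1 to lag with a longer distance. It guessed one length for each bond. It expected the transition state to be central on the path.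

Now the calculation. Is there a true saddle point between the two ends? The optimised structure has a single imaginary frequency of 395i cm-1. Is anything waiting on the path beyond it? The path runs in one stage.

Energies need a convention before they mean anything. The level is ωB97M-V/def2-TZVP//B3LYP-D3(BJ)/def2-SVP in the gas phase, the energies are given in electronic energy and a barrier is counted from the complex of the two partners, unless something else is named. How far apart do the two ends of the path lie? The step as a whole comes to a -40.6 kcal/mol reaction energy in electronic energy between the minima at the two ends of the path at ωB97M-V/def2-TZVP//B3LYP-D3(BJ)/def2-SVP in the gas phase. And how high is the pass, on one functional and on several? On the geometries optimised at B3LYP-D3(BJ)/def2-SVP, the saddle point's and those of the minima on both sides, the barrier in electronic energy above the complex of the two partners in the gas phase comes to 17.1 kcal/mol at B3LYP-D3(BJ)/def2-SVP, 18.8 kcal/mol at B3LYP-D3(BJ)/def2-TZVP, 15.2 kcal/mol at PBE0-D3(BJ)/def2-SVP, 21.6 kcal/mol at ωB97X-D/def2-TZVP and 20.1 kcal/mol at ωB97M-V/def2-TZVP. The blind forecast of 16.5 kcal/mol for the barrier in electronic energy above the complex of the two partners at ωB97M-V/def2-TZVP//B3LYP-D3(BJ)/def2-SVP in the gas phase lies 3.6 kcal/mol under the calculated value.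

Next, the geometry of the two new bonds. A distance at the saddle point needs a yardstick, so the finished ring comes first. The product has a C8-C2 distance of 1.51 Å at the product end of the path and an O9-C1 distance of 1.38 Å. Against that yardstick stands the saddle point, with a C8-C2 distance of 2.07 Å at the transition state. The forecast of 2.20 Å for C8-C2 is 0.13 Å longer than the calculated value and counts as a hit. The oxygen end of the new ring shows an O9-C1 distance of 2.29 Å. The forecast of 2.42 Å for O9-C1 is 0.13 Å longer than the calculated value and counts as a hit.

How much bond is present at those distances, and how much charge has crossed? Both questions need a defined measure. The bond orders are of Wiberg's kind, in the IAO basis and the charges are IAO charges, at B3LYP-D3(BJ)/def2-SVP. Between the partners, partner A has given up 0.05 e of charge at the transition state, and partner B has taken up 0.05 e of charge at the transition state. Which pair of frontier orbitals stands nearer? The gap from the HOMO of partner B to the LUMO of partner A at B3LYP-D3(BJ)/def2-SVP, 5.9 eV, is larger than the gap from the HOMO of partner A to the LUMO of partner B at B3LYP-D3(BJ)/def2-SVP, 4.8 eV.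

For the bonds themselves, the saddle point has a bond order of 0.41 for C8-C2 at the transition state and a bond order of 0.23 for O9-C1. The bonds already present show a bond order of 1.34 for C8-N5, a bond order of 2.36 for C2-C1 and a bond order of 1.26 for N5-O9. Which bond carries the motion of the imaginary mode? C8-C2 makes up 82% of the stretching of the two forming bonds in the imaginary mode, and O9-C1 makes up 18% of the stretching of the two forming bonds in the imaginary mode. How far along the way to the product has each forming bond come? C8-C2 has covered 41% of the way to its product bond order at the transition state, and O9-C1 has covered 23% of the way to its product bond order. On average the two forming bonds stand at 32% of their change in bond order. Where, then, does that place the transition state on the path? The blind forecast that the transition state would be central does not hold: the transition state is early.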